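`CC(=O)OC[C@@:3]1(C(F)(F)F)[CH2:7][C:2](=O)[O:5]1`

Let's begin with the drawing in front of you, and let's read it atom by atom. C3 is the busy centre: it carries a trifluoromethyl group and an acetoxymethyl group, and it holds no hydrogen. It is also bonded to the ring oxygen O5 and to C7, a plain methylene carbon. C7 is joined to C2, and C2 carries the carbonyl oxygen and closes back onto O5. Count around the ring of this lactone and you reach four members.

Here is the step, with the labels you will need: `CC(=O)OC[C@@:3]1(C(F)(F)F)[CH2:7][C:2](=O)[O:5]1>>CC(=O)OC[C:3](C(F)(F)F)=[CH2:7].O=[C:2]=[O:5]`.

The step drawn here, read from left to right, is a loss of carbon dioxide from a beta-lactone ([2+2] cycloreversion to an alkene).

Now read the two sides against each other. C7-C2 and C3-O5 break. C7-C3 rises to a double bond, and O5-C2 gains double-bond character, so C2 and O5 leave as carbon dioxide.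

What would you guess from the structures alone? Let's hear from a forecaster who saw these drawings and none of the numbers. The forecaster reasoned that the carbon-oxygen bond at the alkyl carbon should be the weaker one. It argued that stretching C3-O5 would let the ring oxygen start to build carbonyl character at C2. The forecaster thought that the trifluoromethyl group on C3 should work against this by disfavouring positive character there, but it concluded that C3-O5 would break first, with C7-C2 behind it at the transition state. The forecaster reasoned that both bonds would have to stretch before the new double bond and the carbon dioxide could pay back energy, and it judged that the saddle point would be central. It expected a single barrier, no intermediate and a path in one stage. The forecaster reasoned that groups unable to stabilise charge separation should raise the barrier, and it guessed a value for it.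

So you have four things to check: the height, the place of the transition state, the sequence of the two ring bonds and the number of stages. Let's walk along the path and take them as they come.

Now for the energies: barriers are counted from the minimum at the reactant end of the path; unless something else is named they are given in electronic energy, in the gas phase, at B3LYP-D3(BJ)/def2-SVP. Bond orders are Wiberg bond orders in the IAO basis.

What should you watch in the molecule? Watch the pair of ring bonds that must break, and begin low on the climb. 5% into the stretch of the path in which the bonds change, the electronic energy at B3LYP-D3(BJ)/def2-SVP in the gas phase stands at 11.5 kcal/mol above the minimum at the reactant end of the path; C7-C2 is 1.53 Å long (bond order 0.93), C3-O5 is 1.68 Å long (0.80).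

How high is the pass? The calculation gives a 41.3 kcal/mol barrier in electronic energy above the minimum at the reactant end of the path at B3LYP-D3(BJ)/def2-SVP in the gas phase. Beside it stands a 46.7 kcal/mol barrier in electronic energy above the minimum at the reactant end of the path at ωB97M-V/def2-TZVP//B3LYP-D3(BJ)/def2-SVP in the gas phase. On the height, the blind forecast of 44.0 kcal/mol for the barrier in electronic energy above the minimum at the reactant end of the path at B3LYP-D3(BJ)/def2-SVP in the gas phase came out 2.7 kcal/mol too high.

Where on the path does the pass sit? The transition state lies at 57% of the stretch of the path in which the bonds change. As for its position, the blind forecast that the transition state would be central does not hold: judged by how far the bond changes have come, the transition state is late.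

Next, take the two ring bonds one at a time and ask where each reaches the middle of its change. C3-O5 reaches half of its change at 42% of the stretch of the path in which the bonds change. C7-C2 reaches half of its change at 59% of that stretch. Concerning the sequence, the blind forecast that C3-O5 would change before C7-C2 along the path has the numbers leaning in its favour: they put C3-O5 ahead, though not by enough on every measure for a firm call.

And how many stages does the path run in? The forecast that the path would run in one stage holds: along the path the bonds change in one stage.

Now cross the pass and look once more at the same two ring bonds, close to the far edge of the stretch. 97% into the stretch of the path in which the bonds change, the electronic energy at B3LYP-D3(BJ)/def2-SVP in the gas phase stands at 16.2 kcal/mol above the minimum at the reactant end of the path; C7-C2 is 2.21 Å long (bond order 0.09), C3-O5 is 2.31 Å long (0.02).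

At 97% of that stretch the path is not yet at its end: the energy there lies 30.9 kcal/mol above the minimum at the product end of the path. The calculation puts the step at a -14.7 kcal/mol reaction energy in electronic energy between the minima at the two ends of the path at B3LYP-D3(BJ)/def2-SVP in the gas phase.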